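`C[C:1](=[O:9])/[CH:4]=[CH:6]\[O:7][C:5](=O)c1ccccn1>>C/[C:1]([O:9][C:5](=O)c1ccccn1)=[CH:4]/[CH:6]=[O:7]`

`CC(=O)c1ccc([C:5](=O)[O:7]/[CH:6]=[CH:4]\[C:1](C)=[O:9])cc1>>CC(=O)c1ccc([C:5](=O)[O:9]/[C:1](C)=[CH:4]\[CH:6]=[O:7])cc1`

Read from left to right, both reactions drawn here are of one class: each is a 1,5-shift of an acyl group between the two oxygens of an enol ester of a 1,3-dicarbonyl compound.

Both reactions share one chain and one set of labelled atoms. In each reactant, C1 carries a methyl group and a doubly bonded oxygen, O9, and is joined to C4; C4 is doubly bonded to C6, and C6 carries the ester oxygen O7, which is joined to the acyl carbon C5. C5 also carries a doubly bonded oxygen of its own, and that bond stays as drawn. In both reactions the O9-C5 bond forms and the O7-C5 bond breaks, so the acyl group passes from O7 to O9. In the same step, C1-C4 rises to a double bond and C6-O7 rises to a double bond. O9-C1 drops to a single bond, and C4-C6 drops to a single bond. The one group that is changed is the group on C5, an atom at which one bond forms and another breaks. In the 2-pyridyl member this group is a pyridine ring, joined to C5 through the ring carbon next to the ring nitrogen. In the 4-acetylphenyl member it is a benzene ring joined to C5, with an acetyl group on the ring carbon opposite the point of attachment. Each of these rings has six atoms. Each product is again an enol ester: O9 links C5 to C1, which keeps its methyl group, and C6 is an aldehyde carbon doubly bonded to O7.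

Two barriers that lie 1.0 kcal/mol or less apart count as too close to call; both levels use one set of geometries, optimised at B3LYP-D3(BJ)/def2-SVP; both members' barriers are counted from the reactant at its lowest located minimum; the kind of energy and the medium stay the same throughout: electronic energy, in the gas phase.

At B3LYP/def2-SVP the barrier is 18.9 kcal/mol for the 2-pyridyl member and 20.7 kcal/mol for the 4-acetylphenyl member: the two lie 1.8 kcal/mol apart, and the 2-pyridyl member has the lower barrier.

At B3LYP-D3(BJ)/def2-SVP one finds a barrier of 18.1 kcal/mol for the 2-pyridyl member and of 18.9 kcal/mol for the 4-acetylphenyl member; at 0.8 kcal/mol apart the two are too close to call.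

The barriers move by -0.8 kcal/mol for the 2-pyridyl member and by -1.8 kcal/mol for the 4-acetylphenyl member between B3LYP/def2-SVP and B3LYP-D3(BJ)/def2-SVP; the 4-acetylphenyl member's barrier less the 2-pyridyl member's makes a gap of +1.8 kcal/mol before the change and of +0.8 kcal/mol after, a move of 1.0 kcal/mol.

With 311 pairs of 235 reactions of this class counted, the sizes of the moves have these medians: 0.6 kcal/mol for a barrier, 0.2 kcal/mol for a gap; for eight of ten gaps the move is 1.0 kcal/mol or less; among the 179 pairs with a called gap at B3LYP/def2-SVP the order is the same at B3LYP-D3(BJ)/def2-SVP for 159, the other way round for none and too close to call for 20; this pair is one of those counted.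

For a further pair of this class, what the gap is at B3LYP/def2-SVP serves as the estimate at B3LYP-D3(BJ)/def2-SVP, and eight of ten stay within 1.0 kcal/mol of that; the barriers themselves move at least twice as far: 0.6 kcal/mol in the median against 0.2 kcal/mol; how true either level is lies outside these numbers.

For this pair the gap's move is 1.0 kcal/mol: within the 1.0 kcal/mol that covers eight cases of ten; the pair's order, called at B3LYP/def2-SVP, comes too close to call at B3LYP-D3(BJ)/def2-SVP.

How often such an estimate holds was counted on some computed cases of the class; for further cases it may hold less often.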